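`COC(OC)[C:5]([CH2:1][O:8][C:2](OC)=[CH2:7])=[CH2:6]`

Six atoms come first: O8, C1, C5, C6, C7, C2. They are the ring of the reacting atoms at the transition state, and I start from that ring. Now the step as drawn: `COC(OC)[C:5]([CH2:1][O:8][C:2](OC)=[CH2:7])=[CH2:6]>>COC(OC)[C:5](=[CH2:1])[CH2:6][CH2:7][C:2](OC)=[O:8]`.

I read the left side. O8 links C1 to C2. C2 carries a methoxy group and a double bond to the methylene carbon C7. C5 carries a double bond to the methylene carbon C6, and it also carries the carbon with two methoxy groups. As drawn, from left to right, this step is a Claisen-type [3,3]-sigmatropic rearrangement of an allyl vinyl or allyl aryl ether, sulfide or amine. Now the bonds. C7-C6 forms. O8-C1 breaks. C2-O8 rises to a double bond. C1-C5 rises to a double bond. C7-C2 drops to a single bond. C5-C6 drops to a single bond. The saddle point is a chair: its six ring atoms lie roughly as in the chair form of cyclohexane, not as in its boat form.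

I settle the geometry next. The saddle point and the minima on both sides were optimised at B3LYP-D3(BJ)/def2-SVP. Every other level is a single point on those geometries. Three questions stay open. How far does the barrier differ from level to level? What is its value at each level? What is the reaction energy at each level? Here the level is B3LYP-D3(BJ)/def2-SVP in the gas phase, energies are told in electronic energy and a barrier is measured from the reactant at its lowest located minimum, save where something else is named.

I take the shifts before the barriers, one level at a time. First, from B3LYP-D3(BJ)/def2-SVP to B3LYP/6-31G(d)//B3LYP-D3(BJ)/def2-SVP the barrier, counted from the reactant at its lowest located minimum, rises by 1.2 kcal/mol; both barriers are in electronic energy in the gas phase. I note that and go on. Next, from B3LYP-D3(BJ)/def2-SVP to PBE0-D3(BJ)/def2-SVP//B3LYP-D3(BJ)/def2-SVP the barrier, counted from the reactant at its lowest located minimum, rises by 2.7 kcal/mol; both barriers are in electronic energy in the gas phase. I write that down too. Then, from B3LYP-D3(BJ)/def2-SVP to M06-2X/6-31G(d)//B3LYP-D3(BJ)/def2-SVP the barrier, counted from the reactant at its lowest located minimum, rises by 4.0 kcal/mol; both barriers are in electronic energy in the gas phase. Two levels remain. The first of them: from B3LYP-D3(BJ)/def2-SVP to ωB97X-D/def2-SVP//B3LYP-D3(BJ)/def2-SVP the barrier, counted from the reactant at its lowest located minimum, rises by 5.7 kcal/mol; both barriers are in electronic energy in the gas phase. Finally, from B3LYP-D3(BJ)/def2-SVP to ωB97X-D/6-311+G(d,p)//B3LYP-D3(BJ)/def2-SVP the barrier, counted from the reactant at its lowest located minimum, rises by 4.0 kcal/mol; both barriers are in electronic energy in the gas phase.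

Now the barriers themselves, in the same order. I begin with the geometry's own level, where the calculation gives a 19.1 kcal/mol barrier in electronic energy above the reactant at its lowest located minimum at B3LYP-D3(BJ)/def2-SVP in the gas phase. Next comes a 20.3 kcal/mol barrier in electronic energy above the reactant at its lowest located minimum at B3LYP/6-31G(d)//B3LYP-D3(BJ)/def2-SVP in the gas phase. I move on to a 21.8 kcal/mol barrier in electronic energy above the reactant at its lowest located minimum at PBE0-D3(BJ)/def2-SVP//B3LYP-D3(BJ)/def2-SVP in the gas phase. Then I write a 23.1 kcal/mol barrier in electronic energy above the reactant at its lowest located minimum at M06-2X/6-31G(d)//B3LYP-D3(BJ)/def2-SVP in the gas phase. After it stands a 24.8 kcal/mol barrier in electronic energy above the reactant at its lowest located minimum at ωB97X-D/def2-SVP//B3LYP-D3(BJ)/def2-SVP in the gas phase. The list closes with a 23.1 kcal/mol barrier in electronic energy above the reactant at its lowest located minimum at ωB97X-D/6-311+G(d,p)//B3LYP-D3(BJ)/def2-SVP in the gas phase.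

One question is left: the energy between the two ends of the step. I keep the same order. The geometry's own level has a -37.5 kcal/mol reaction energy in electronic energy between the reactant and the product, each at its lowest located minimum at B3LYP-D3(BJ)/def2-SVP in the gas phase. Next comes a -36.9 kcal/mol reaction energy in electronic energy between the reactant and the product, each at its lowest located minimum at B3LYP/6-31G(d)//B3LYP-D3(BJ)/def2-SVP in the gas phase. I move on to a -38.6 kcal/mol reaction energy in electronic energy between the reactant and the product, each at its lowest located minimum at PBE0-D3(BJ)/def2-SVP//B3LYP-D3(BJ)/def2-SVP in the gas phase. Then I write a -38.1 kcal/mol reaction energy in electronic energy between the reactant and the product, each at its lowest located minimum at M06-2X/6-31G(d)//B3LYP-D3(BJ)/def2-SVP in the gas phase. After it stands a -39.5 kcal/mol reaction energy in electronic energy between the reactant and the product, each at its lowest located minimum at ωB97X-D/def2-SVP//B3LYP-D3(BJ)/def2-SVP in the gas phase. The list closes with a -39.9 kcal/mol reaction energy in electronic energy between the reactant and the product, each at its lowest located minimum at ωB97X-D/6-311+G(d,p)//B3LYP-D3(BJ)/def2-SVP in the gas phase.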